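Bonds to account for in `N#Cc1ccc(-c2ccc(-[c:2]3[n:4][s:6][c:9](=O)[o:1]3)s2)cc1>>N#Cc1ccc(-c2ccc([C:2]#[N+:4][S-:6])s2)cc1.O=[C:9]=[O:1]`: C2-O1 breaks, S6-C9 breaks, C2-N4 ends as a triple bond and C9-O1 rises to a double bond. No bond forms in this step; two break and two change order.

Start with the reactant, `N#Cc1ccc(-c2ccc(-[c:2]3[n:4][s:6][c:9](=O)[o:1]3)s2)cc1`. Its five-membered ring runs C2, N4, S6, C9, O1 and closes through the bond from O1 back to C2. So C2 and C9 are the two ring carbons, N4 is the ring nitrogen, S6 the ring sulfur and O1 the ring oxygen. C9 also carries a carbonyl oxygen outside the ring, unlabelled. C2 carries the substituent: a thiophene ring, joined through a carbon next to its sulfur. The other carbon next to that sulfur bears a benzene ring, and the cyano group stands para on the benzene ring. All of that is drawn the same on both sides.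

Now walk round the ring atom by atom. O1 is bonded to C2 and to C9, and with C2-O1 broken its one neighbour is C9. S6 is bonded to N4 and to C9, and with S6-C9 broken its one neighbour is N4, with a formal negative charge as drawn. C9 then holds O1 and the carbonyl oxygen and nothing else, which is carbon dioxide, `O=C=O`. C2 keeps its thiophene carbon and N4, and N4 keeps the nitrogen-sulfur bond and carries a formal positive charge as drawn. The organic fragment is `N#Cc1ccc(-c2ccc(C#[N+][S-])s2)cc1`, with a linear-drawn carbon, nitrogen and sulfur chain at the thiophene end and the cyano group at the far end, so it has a carbon-nitrogen triple bond at each end.

The reactant has no formal charges, and neither does carbon dioxide. The organic fragment has two, opposite in sign, on neighbouring atoms. One molecule goes in, two come out, and the ring is gone.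

How high is the barrier to this fragmentation?

Energies are electronic, at B3LYP-D3(BJ)/def2-SVP; the barrier is counted from the minimum at the reactant end of the path; each number in a solvent rests on single points at the gas-phase geometries and is set against the gas phase; 0.5 kcal/mol or less counts as about the same. The calculation finds a barrier of 34.4 kcal/mol in the gas phase. In the conductor-like model acetonitrile lowers the barrier by 1.0 kcal/mol and toluene lowers it by 0.5 kcal/mol: the second counts as about the same as in the gas phase. In SMD acetonitrile lowers the barrier by 1.1 kcal/mol and toluene lowers it by 0.8 kcal/mol. The conductor-like model and SMD lie within 0.5 kcal/mol of each other in the barrier, for each solvent. Charges are IAO charges. The labelled atoms are the ring atoms as drawn, C2, N4, S6, C9 and O1, where C2-O1 and S6-C9 break, C2-N4 gains bond order and C9-O1 rises to a double bond. Signs aside, the labelled atoms bear 0.22 e less charge at the transition state than at the reactant end of the path. Of every 100 steps computed alike whose labelled atoms bear over 0.10 e less charge, signs aside, at the transition state, acetonitrile in the conductor-like model lowers the barrier in 31, leaves it about the same in 35 and raises it in 34: this step is one of the 31 with the lower barrier; in SMD acetonitrile lowers this step's barrier. With the geometries unchanged, a better level, ωB97M-V/def2-TZVP, gives this step a gas-phase barrier of 42.8 kcal/mol.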